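Groups first, straight off the drawing. In the azide `COC(=O)[N:6]=[N+:9]=[N-:4]`, N6 carries a methoxycarbonyl group, and the nitrogen chain runs N6, N9, N4, with a formal plus charge on N9 and a formal minus charge on N4. In the alkene `CS(=O)(=O)[C:8](C)=[CH2:2]`, C8 carries a methyl group and a methylsulfonyl group, and its double-bond partner C2 is a methylene end. The product side is one neutral molecule, `COC(=O)[N:6]1[N:9]=[N:4][C@@:8](C)(S(C)(=O)=O)[CH2:2]1`. The step drawn here, read from left to right, is a 1,3-dipolar cycloaddition of an azide to an alkene.

Two bonds are new on the product side. N6-C2 forms, joining the nitrogen that bears the methoxycarbonyl group to the methylene end. N4-C8 forms, joining the terminal nitrogen of the azide to the carbon that bears the methyl and methylsulfonyl groups. The C2-C8 double bond drops to a single bond, and the N6-N9 double bond drops to a single bond. The product ring has five atoms, N6, N9, N4, C8 and C2, with a double bond between N9 and N4 and no formal charges. N6 is now bonded to the carbonyl carbon, N9 and C2. C8 now bears four different substituents and is drawn as a stereocentre with one defined configuration.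

All energies are electronic energies in the gas phase; the two levels differ in how the energy is computed, not in the structures: the geometries are those of B3LYP-D3(BJ)/def2-SVP; by reaction energy is meant the difference between the separate, relaxed molecules of the two sides. For this step the calculation gives a reaction energy of -32.5 kcal/mol at B3LYP-D3(BJ)/def2-SVP and of -31.9 kcal/mol at ωB97M-V/def2-TZVP, a shift of +0.6 kcal/mol. Over 636 counted steps of this class, the median shift is -2.8 kcal/mol, with eight of ten between -3.9 kcal/mol and -1.6 kcal/mol; this step, one of those counted, lies over that span. For a further step of this class, the class's rule gives that step's reaction energy at ωB97M-V/def2-TZVP as the one at B3LYP-D3(BJ)/def2-SVP less 2.8 kcal/mol, allowing 1.2 kcal/mol, that span's farthest reach from its median; that margin is on the change of level alone. For this step the rule yields -32.5 kcal/mol less 2.8 kcal/mol, that is -35.3 kcal/mol, against -31.9 kcal/mol at ωB97M-V/def2-TZVP, 3.4 kcal/mol away, outside the margin.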